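`C[C@@H:8]1[CH2:1][C:7](Br)=[N:4]1>>C/[CH:8]=[N:4]/[C:7](Br)=[CH2:1]`

`C[C@@H:8]1[CH2:1][C:7](CC#N)=[N:4]1>>C/[CH:8]=[N:4]/[C:7](CC#N)=[CH2:1]`

Taken from left to right as drawn, the one reaction is a four-electron ring opening of a 1-azetine and so is the other.

The bromo member and the cyanomethyl member start from the same skeleton: a four-membered ring of C1, C7, N4 and C8, with a methyl group on C8. On the left-hand side of each, C7 is double-bonded to N4 and C1 is a ring methylene. The right-hand side of each is an open chain running C1, C7, N4, C8. For both members the drawing reads alike: C1-C8 breaks and the ring is gone, C1-C7 rises to a double bond, N4-C8 rises to a double bond, and C7-N4 drops to a single bond. The one group that differs stands on C7: a bromine atom in the bromo member, a cyanomethyl group in the cyanomethyl member. On both sides it is bonded directly to C7, an atom whose bonds change. In the cyanomethyl member the group's methylene carbon is the atom on C7, and its cyano group lies one carbon out from there.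

Either member's reaction energy is a difference between the reactant and the product, each at its lowest located minimum: right-hand side less left-hand side; at neither level is a structure relaxed again: reactants and products stand as optimised at B3LYP-D3(BJ)/def2-SVP; which member has the lower, that is the more negative, reaction energy is said only for differences above 1.0 kcal/mol; the reaction energies compared are electronic ones, for the gas phase.

The bromo member's reaction energy at B3LYP/def2-SVP amounts to -8.6 kcal/mol, the cyanomethyl member's to -7.3 kcal/mol: the bromo member is lower in reaction energy by 1.3 kcal/mol.

At B3LYP-D3(BJ)/def2-SVP, -8.7 kcal/mol is computed as the reaction energy of the bromo member, -7.5 kcal/mol as that of the cyanomethyl member, so that the bromo member lies 1.2 kcal/mol lower.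

Subtracting the bromo member's reaction energy from the cyanomethyl member's gives the energy of a formal exchange: the cyanomethyl member's reaction forwards, the bromo member's backwards.

The step from B3LYP/def2-SVP to B3LYP-D3(BJ)/def2-SVP changes the reaction energy of the bromo member by -0.1 kcal/mol and that of the cyanomethyl member by -0.2 kcal/mol; the difference reads +1.3 kcal/mol at B3LYP/def2-SVP and +1.2 kcal/mol at B3LYP-D3(BJ)/def2-SVP and so changes by 0.1 kcal/mol.

From 336 reactions of this class 399 pairs were formed and counted: this change of level shifts a reaction energy by 1.0 kcal/mol and the difference within a pair by 0.3 kcal/mol, median sizes; in eight pairs out of ten the difference changes by at most 0.7 kcal/mol; for the 312 pairs that can be ranked at B3LYP/def2-SVP, the ranking at B3LYP-D3(BJ)/def2-SVP is the same in 297, reversed in 1 and too close to call in 14; this pair is part of that count.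

If the pair is a new one of this class, take the difference at B3LYP-D3(BJ)/def2-SVP to be its value at B3LYP/def2-SVP: within 0.7 kcal/mol of that value eight times out of ten; of the 312 ranked pairs the ranking survives in 297; one reaction energy alone shifts by 1.0 kcal/mol in the median, at least double the 0.3 kcal/mol of a difference; whether either level is right in itself, these counts do not say.

This pair: a change of 0.1 kcal/mol in the difference, within the 0.7 kcal/mol that covers eight pairs in ten; at B3LYP/def2-SVP as at B3LYP-D3(BJ)/def2-SVP, the lower reaction energy belongs to the bromo member.

How often such an estimate holds was counted on some computed cases of the class; for further cases it may hold less often.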